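Question: for the step `O=[CH:3][C:5](=O)[C:7]#[N:2]>>O=[CH:3][N:2]=[C:7]=[C:5]=O`, how high is the barrier, and how much does that number move when the level of theory is changed?

Two bonds carry the step as drawn. C3-N2 forms and C3-C5 breaks. In the reactant `O=[CH:3][C:5](=O)[C:7]#[N:2]` the formyl carbon C3 is bonded to the ketone carbon C5, and C5 holds the cyano group through C7. In the product `O=[CH:3][N:2]=[C:7]=[C:5]=O` the formyl group stands on N2, the nitrogen of the former cyano group. The formyl group thus leaves one end of the chain made of C5, C7 and N2 and arrives at the other end. The drawn structures also show what happens along that chain: C5-C7 rises to a double bond, and C7-N2 drops to a double bond. At the saddle point the reacting atoms C3, C5, C7 and N2 form a ring of four atoms.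

The saddle point and the minima on both sides of it were optimised at B3LYP-D3(BJ)/def2-SVP in the gas phase; every other level is a single point on those geometries. For the convention, energies are given in electronic energy at B3LYP-D3(BJ)/def2-SVP in the gas phase, unless something else is named, and a barrier is counted from the minimum at the reactant end of the path.

What is open is this. What does the dispersion term do to the barrier? What does the step to each of the two other levels do to it? How high does the barrier stand at each level?

On the dispersion term, the calculation gives a plain answer: at B3LYP-D3(BJ)/def2-SVP, in electronic energy, the D3(BJ) dispersion term moves the barrier, counted from the minimum at the reactant end of the path, by 0.4 kcal/mol, which counts as about the same. For the next level in the row, the calculation finds that going from B3LYP-D3(BJ)/def2-SVP to M06-2X/def2-TZVP//B3LYP-D3(BJ)/def2-SVP, in electronic energy in the gas phase, moves the barrier, counted from the minimum at the reactant end of the path, by 0.1 kcal/mol, which counts as about the same. For the remaining level, the calculation finds that going from B3LYP-D3(BJ)/def2-SVP to ωB97M-V/def2-TZVP//B3LYP-D3(BJ)/def2-SVP, in electronic energy in the gas phase, moves the barrier, counted from the minimum at the reactant end of the path, by 0.4 kcal/mol, which counts as about the same.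

Now the barriers themselves, in the same row of levels. The calculation gives that on the geometries optimised at B3LYP-D3(BJ)/def2-SVP, the saddle point's and those of the minima on both sides, the barrier in electronic energy above the minimum at the reactant end of the path in the gas phase comes to 63.9 kcal/mol at B3LYP-D3(BJ)/def2-SVP, 64.3 kcal/mol at B3LYP/def2-SVP, 64.0 kcal/mol at M06-2X/def2-TZVP and 64.3 kcal/mol at ωB97M-V/def2-TZVP.

There remains the energy between the two ends of the path, taken through the same levels. At the geometry's own level the calculation gives a reaction energy of 30.7 kcal/mol in electronic energy between the minima at the two ends of the path at B3LYP-D3(BJ)/def2-SVP in the gas phase. With the dispersion term left off it gives a reaction energy of 30.5 kcal/mol in electronic energy between the minima at the two ends of the path at B3LYP/def2-SVP//B3LYP-D3(BJ)/def2-SVP in the gas phase. The next level yields a reaction energy of 35.1 kcal/mol in electronic energy between the minima at the two ends of the path at M06-2X/def2-TZVP//B3LYP-D3(BJ)/def2-SVP in the gas phase. The remaining level yields a reaction energy of 35.1 kcal/mol in electronic energy between the minima at the two ends of the path at ωB97M-V/def2-TZVP//B3LYP-D3(BJ)/def2-SVP in the gas phase.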